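A: Start with `C1OC[C@@H:8]([CH2:9][OH:4])[CH2:5]1`, a five-membered ring that holds one oxygen. C8 is a ring carbon and carries the hydroxymethyl group: C9 is its carbon, O4 its oxygen, H4 the hydrogen on O4. C5 is the ring carbon next to C8, and H5 sits on C5.

B: So the hydroxymethyl group stands on one carbon and H5 on its neighbour. What does the step do with them?

A: The step as drawn is `C1OC[C@@H:8]([CH2:9][OH:4])[CH2:5]1>>C1OC[CH:8]=[CH:5]1.[H][H].[O:4]=[CH2:9]`. H4-H5 forms. C5-H5 breaks, C9-C8 breaks and O4-H4 breaks. C8-C5 rises to a double bond, and O4-C9 rises to a double bond.

B: One reactant, three products: `[CH:8]1=[CH:5]COC1` keeps the ring, `[H][H]` holds H4 and H5, `[CH2:9]=[O:4]` holds C9 and O4.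

A: And the reacting atoms H4, H5, C5, C8, C9 and O4 form a ring of six atoms at the transition state.

B: Three things stay open: where the transition state lies, how high the barrier is, and how the bond changes are spaced along the path. In what terms do we count?

A: Unless something else is named, an energy here is an electronic energy at B3LYP-D3(BJ)/def2-SVP in the gas phase, and a barrier is counted from the minimum at the reactant end of the path. As for bonds, by bond order is meant the Wiberg bond order in the IAO basis, by charge the IAO charge.

B: Then where does the transition state lie?

A: The transition state lies at 53% of the stretch of the path in which the bonds change. Judged by how far the bond changes have come, the transition state is late. Look at H5 and H4 there. 53% into the stretch of the path in which the bonds change, the electronic energy at B3LYP-D3(BJ)/def2-SVP in the gas phase stands at 81.2 kcal/mol above the minimum at the reactant end of the path; H4-H5 is 0.89 Å long (bond order 0.59), C5-H5 is 1.65 Å long (0.27), C9-C8 is 2.19 Å long (0.36), O4-H4 is 1.42 Å long (0.28).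

B: How high is that point as a barrier?

A: The climb comes out as a barrier in electronic energy above the minimum at the reactant end of the path at B3LYP-D3(BJ)/def2-SVP in the gas phase that comes to 81.2 kcal/mol. Beside it comes a barrier in electronic energy above the minimum at the reactant end of the path at ωB97M-V/def2-TZVP//B3LYP-D3(BJ)/def2-SVP in the gas phase that comes to 90.7 kcal/mol.

B: In how many stages does the path run?

A: The path runs in one stage.

B: And C5-H5 against O4-H4: do they change together or one after the other?

A: Along the path C5-H5 and O4-H4 change together. C5-H5 and O4-H4 are about equally far along at the transition state.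

B: And C9-C8 against H4-H5 at the transition state?

A: At the transition state, C9-C8 and H4-H5 are about equally far along.

B: What do H4-H5 and C9-C8 show next on the path?

A: 97% into the stretch of the path in which the bonds change, the electronic energy at B3LYP-D3(BJ)/def2-SVP in the gas phase stands at 66.0 kcal/mol above the minimum at the reactant end of the path; H4-H5 is 0.77 Å long (bond order 0.92), C5-H5 is 2.23 Å long (0.02), C9-C8 is 2.39 Å long (0.09), O4-H4 is 1.83 Å long (0.05). The point at 97% of that stretch is not the path's end: its energy stands 17.1 kcal/mol above the minimum at the product end of the path. The calculation gives a reaction energy in electronic energy between the minima at the two ends of the path at B3LYP-D3(BJ)/def2-SVP in the gas phase that comes to 48.9 kcal/mol.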